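I read the drawing first: `C[C:5](=[CH2:6])[C:8](F)=[CH2:4].Fc1cc(F)cc(C[CH:9]=[O:1])c1>>C[C:5]1=[C:8](F)[CH2:4][C@H:9](Cc2cc(F)cc(F)c2)[O:1][CH2:6]1`. C5 carries a methyl group and C8 carries a fluorine. C5 and C8 are joined by a single bond as drawn. C5 holds a double bond to the methylene end C6, and C8 holds a double bond to the methylene end C4. The other molecule is an aldehyde. Its carbon C9 is double-bonded to O1, and a methylene link runs from C9 to a phenyl ring with two fluorine atoms.

Now the product. C4-C9 is a new bond. C6-O1 is a new bond. So two bonds form and a ring closes. C9-O1 drops to a single bond. C4-C8 drops to a single bond, and so does C5-C6. C8-C5 rises to a double bond. As drawn, from left to right, this step is a hetero-Diels-Alder reaction of a diene with a heterodienophile. At the transition state the reacting atoms form a ring of six atoms, and the shape is endo.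

I want the barrier of this one saddle point. How high is it? Which kind of energy do I quote? From which zero do I count? I fix my convention now. Unless the sentence names something else, read every energy as electronic energy at ωB97M-V/def2-TZVP on geometries from B3LYP-D3(BJ)/def2-SVP in the gas phase and every barrier as measured from the separated molecules.

Bare electronic energy comes first, and the calculation gives a 22.2 kcal/mol barrier at ωB97M-V/def2-TZVP//B3LYP-D3(BJ)/def2-SVP in the gas phase, in electronic energy, above the separated molecules. Zero-point energy is my next stop, with a 24.3 kcal/mol barrier at ωB97M-V/def2-TZVP//B3LYP-D3(BJ)/def2-SVP in the gas phase, in electronic energy with zero-point energy, above the separated molecules.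

The enthalpy of activation is the heat taken up at constant pressure on going from the starting point to the transition state. I write down a 23.5 kcal/mol barrier at ωB97M-V/def2-TZVP//B3LYP-D3(BJ)/def2-SVP in the gas phase, in enthalpy, above the separated molecules.

Free energy is the next stop, with a 38.5 kcal/mol barrier at ωB97M-V/def2-TZVP//B3LYP-D3(BJ)/def2-SVP in the gas phase, in free energy (harmonic, 1 atm), above the separated molecules. Then I treat the low modes. That step brings a 39.1 kcal/mol barrier at ωB97M-V/def2-TZVP//B3LYP-D3(BJ)/def2-SVP in the gas phase, in free energy (low modes after Grimme, 1 atm), above the separated molecules.

The standard state is my final switch. With harmonic modes I reach a 36.6 kcal/mol barrier at ωB97M-V/def2-TZVP//B3LYP-D3(BJ)/def2-SVP in the gas phase, in free energy (harmonic, 1 M), above the separated molecules. With the Grimme treatment I reach a 37.2 kcal/mol barrier at ωB97M-V/def2-TZVP//B3LYP-D3(BJ)/def2-SVP in the gas phase, in free energy (low modes after Grimme, 1 M), above the separated molecules.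

All of these barriers start from the separated molecules. What if I start from the complex that the two molecules form? I go back to the bare energy and note a 27.5 kcal/mol barrier at ωB97M-V/def2-TZVP//B3LYP-D3(BJ)/def2-SVP in the gas phase, in electronic energy, above the complex of the two partners. Enthalpy from this zero stands at a 27.5 kcal/mol barrier at ωB97M-V/def2-TZVP//B3LYP-D3(BJ)/def2-SVP in the gas phase, in enthalpy, above the complex of the two partners. I carry one free energy over as well, and it stands at a 30.5 kcal/mol barrier at ωB97M-V/def2-TZVP//B3LYP-D3(BJ)/def2-SVP in the gas phase, in free energy (low modes after Grimme, 1 M), above the complex of the two partners.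

How far apart do the two zeros lie? I take that next. Counted from the complex of the two partners the barrier in electronic energy at B3LYP-D3(BJ)/def2-SVP in the gas phase is 8.2 kcal/mol higher than counted from the separated molecules. The depth of the complex is no sharp number here: in a double-zeta basis close partners borrow each other's basis functions, and that lowers both the complex and the transition state by a few kcal/mol against the separated molecules.

Where does the step lead? I close the path now.

The step ends with a -19.6 kcal/mol reaction energy at ωB97M-V/def2-TZVP//B3LYP-D3(BJ)/def2-SVP in the gas phase, in electronic energy, between the minima at the two ends of the path. The path also has a -18.7 kcal/mol reaction energy at B3LYP-D3(BJ)/def2-SVP in the gas phase, in electronic energy, between the minima at the two ends of the path.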